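The question is which bonds change in the step `C[B:6](C)[CH2:3]/[CH:4]=[CH:1]\c1ccc(C#N)cc1>>C[B:6](C)[C@@H:1](c1ccc(C#N)cc1)[CH:4]=[CH2:3]`, and what the calculation gives for its barrier.

As drawn, two methyl groups sit on B6, and its third substituent is the methylene carbon C3. Next to C3 stands C4, which carries one hydrogen and a double bond to C1. C1 carries one hydrogen and a benzene ring whose cyano group stands para to C1; C3 and that ring are drawn cis across the double bond.

As drawn, from left to right, this step is a 1,3-borotropic shift of an allylboron compound.

The reactant is one neutral molecule with no formal charge on any atom, and the product is its isomer: the same atoms, joined differently. The reacting atoms are B6 and the three carbons of the chain, C3, C4 and C1. One bond forms and one breaks: B6-C1 is the new bond, and B6-C3 is lost. Boron changes its carbon partner from one end of the chain to the other, while C4, the middle carbon, stays bonded to both neighbours. Within the chain, C3-C4 rises to a double bond, and C4-C1 drops to a single bond. The two methyl groups stay on B6, and the benzene ring with its cyano group stays on C1; none of their bonds stands among those that change. No hydrogen changes its carbon: C3 keeps two, C4 one and C1 one. In the product C1 bears boron, the ring, one hydrogen and a vinyl group, and it is a stereocentre, drawn as a single enantiomer; C3 is the terminal methylene of that vinyl group.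

Gas phase, electronic energies, barriers from the reactant at its lowest located minimum; the geometries come from B3LYP-D3(BJ)/def2-SVP.

From B3LYP-D3(BJ)/def2-SVP to B3LYP-D3(BJ)/def2-TZVP this step's barrier goes from 16.7 kcal/mol to 18.5 kcal/mol: by +1.8 kcal/mol.

The class's own record, 49 steps computed alike: a median move of +2.2 kcal/mol, eight of ten from +1.6 kcal/mol to +2.6 kcal/mol: this step lies inside that span.

In eight of ten or more of these steps the class's median, added to the barrier at B3LYP-D3(BJ)/def2-SVP, gave the barrier at B3LYP-D3(BJ)/def2-TZVP to within 0.6 kcal/mol: on a next step of the class computed alike allow for that much.

On this step itself 16.7 kcal/mol with the median added gives 18.9 kcal/mol, 0.4 kcal/mol from the 18.5 kcal/mol at B3LYP-D3(BJ)/def2-TZVP: within that allowance; with nothing added the two barriers lie 1.8 kcal/mol apart; this step is one of the 49 steps counted.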